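`Br[C:1]#[N+:5][O-:9].O=C1CC[CH:3]=[C:2]1Br`

Five atoms carry all the bond changes at the saddle point of this step: C1, N5 and O9 of the bromonitrile oxide `Br[C:1]#[N+:5][O-:9]`, and C3 and C2 of the bromocyclopentenone `O=C1CC[CH:3]=[C:2]1Br`. These reacting atoms form a ring of five atoms there. Reading the drawn structures, C1 is bonded to bromine and triply bonded to N5, and N5 bears a positive formal charge beside the negative one on O9. In the enone, C2 holds the second bromine and is joined to the carbonyl carbon, while C3 holds a hydrogen and is joined to a ring methylene.

Two bonds form. C1-C3 is a new bond from the carbon end of the nitrile oxide, and O9-C2 is a new bond from its oxygen end. The C1-N5 bond drops to a double bond, and C3-C2 drops to a single bond. The result is `O=C1CC[C@@H:3]2[C:1](Br)=[N:5][O:9][C@:2]12Br`, in which a new five-membered ring is fused to the cyclopentanone along the bond between the two former alkene carbons; both bromines stay where they were, and the formal charges are gone.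

For somebody planning with such a number, the open questions are practical. How high is the barrier at the level that produced the geometries? What do the other two levels return as single points on those same structures? How many kilocalories separate them?

A convention is needed before any energy: energies are given in electronic energy at B3LYP-D3(BJ)/def2-SVP in the gas phase, unless something else is named, and a barrier is counted from the separated molecules. As for the height of the climb, keeping the structures of the saddle point and of the minima on both sides as B3LYP-D3(BJ)/def2-SVP gave them, the barrier in electronic energy above the separated molecules in the gas phase is 5.7 kcal/mol at B3LYP-D3(BJ)/def2-SVP, 6.5 kcal/mol at PBE0-D3(BJ)/def2-SVP and 8.8 kcal/mol at PBE0-D3(BJ)/def2-TZVP.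

The reaction energies come next, in the same order of levels. The geometry's own level returns a -43.9 kcal/mol reaction energy in electronic energy between the separate, relaxed molecules of the two sides at B3LYP-D3(BJ)/def2-SVP in the gas phase. The second level in the series has a -49.1 kcal/mol reaction energy in electronic energy between the separate, relaxed molecules of the two sides at PBE0-D3(BJ)/def2-SVP//B3LYP-D3(BJ)/def2-SVP in the gas phase. The third has a -47.1 kcal/mol reaction energy in electronic energy between the separate, relaxed molecules of the two sides at PBE0-D3(BJ)/def2-TZVP//B3LYP-D3(BJ)/def2-SVP in the gas phase.

Now the shifts of the barrier against the geometry's own level. Set against B3LYP-D3(BJ)/def2-SVP, PBE0-D3(BJ)/def2-SVP//B3LYP-D3(BJ)/def2-SVP moves the barrier, counted from the separated molecules, by 0.8 kcal/mol, which counts as about the same, both in electronic energy in the gas phase. Set against B3LYP-D3(BJ)/def2-SVP, PBE0-D3(BJ)/def2-TZVP//B3LYP-D3(BJ)/def2-SVP raises the barrier, counted from the separated molecules, by 3.1 kcal/mol, both in electronic energy in the gas phase.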